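Here is what met the forecaster's eye, and we put it on the board with its first thought right behind it: `CC(C)Cc1c(cnc(-c2cccc(c2)F)n1)[C@@:1]([NH+:6]1CCCC1)(OCC(F)(F)F)[O-:11].[nH:3]1[c:5](cccc1)=[O:9]>>c1cc(cc(c1)F)-c1nc(c(cn1)[C@:1]([N:6]1CCCC1)([OH:11])OCC(F)(F)F)CC(C)C.c1cc[n:3][c:5]([OH:9])c1`

The forecaster thought that the pyridone would reach across two charged sites of the substrate and take part at each of them.

Let us read the drawing slowly before we go on. In the substrate C1 carries O11 with a formal negative charge and N6 with a formal positive charge, and N6 bears H6. In the pyridone N3 bears H3 and C5 bears O9. Across the arrow O11-H3 and H6-O9 form, while N6-H6 and N3-H3 break. In kind, the step is a proton relay via 2-pyridone that turns a zwitterionic tetrahedral adduct into the neutral one.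

What about the height of the step? The forecaster reasoned that the charge-separated substrate would be poorly stabilised in the gas phase. Neutralising it should be strongly downhill, and both transfers should run in the favourable direction. The forecaster argued that a bare alkoxide would be far more basic than the pyridone nitrogen anion. It pictured the step on a flat surface. It reasoned that zero-point and thermal corrections would remove much of the electronic barrier, because the moving protons should lose stretching energy at the transition state.

Now the proton H3. The forecaster thought that the oxyanion at O11 supplied the strongest driving force. It expected H3 near the middle at the saddle point, with N3-H3 clearly stretched. It argued that an exergonic step would point to an early saddle, so H3 should stay slightly closer to N3 than to O11.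

We wipe nothing off the board, and we turn to the calculation. OrbMol v2 (a neural network potential) supplied both energies and geometries. For what comes next, gas-phase free energy (1 atm, 298 K, Grimme's treatment of low modes) is meant, measured from the starting minimum; in that minimum the molecules lie together as one complex.

How high is the step? For the step as drawn we have a 1.6 kcal/mol barrier. The blind guess of 3.0 kcal/mol for the barrier lay 1.4 kcal/mol too high. Next comes a reaction energy of -4.4 kcal/mol between the two end minima, where the products lie together as one complex. The start is one located arrangement of the partners, in one conformer, which need not be the lowest.

Now to the bonds, and we need a yardstick for them. The bond orders are Wiberg's, by GFN2-xTB.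

We take the proton H6 next. In the reactant the calculation shows N6-H6 at 1.04 Å in the path's first minimum. The saddle point shows N6-H6 of length 1.11 Å in the transition state and an H6-O9 distance of 1.47 Å at the saddle point. The product has H6-O9 of length 1.00 Å at the path's end. For this proton the bond orders give N6-H6 with a bond order of 0.68 at the saddle point and H6-O9 with a bond order of 0.21. Two bonds between heavy atoms belong on the board as well, with C1-O11 with a bond order of 1.14 and O9-C5 with a bond order of 1.37.

Now H3. The optimised reactant has N3-H3 measuring 1.05 Å at the start of the path. At the transition state we find an N3-H3 distance of 1.34 Å at the saddle point. The forecast of 1.22 Å for N3-H3 was 0.12 Å too short. The bond order on this side is N3-H3 with a bond order of 0.37. Across from N3, at O11, we write down O11-H3 with a bond order of 0.49 and an O11-H3 distance of 1.16 Å in the transition state. The guess of 1.30 Å for O11-H3 was 0.14 Å too long. The potential imitates ωB97M-V/def2-TZVPD. A shift fitted to DFT on like steps lowered the energy of the saddle point by three tenths of a kcal/mol.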